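Exam question: trace the following step along its path, from the reactant end to the product end: `O=[c:9]1[o:4][c:3](-c2cccc(-c3cccnc3)c2)[n:8][s:7]1>>O=[C:9]=[O:4].c1cncc(-c2cccc([C:3]#[N+:8][S-:7])c2)c1`. The step drawn here, read from left to right, is a loss of carbon dioxide from a 1,3,4-oxathiazol-2-one to a nitrile sulfide.

Answer. The reactant end holds `O=[c:9]1[o:4][c:3](-c2cccc(-c3cccnc3)c2)[n:8][s:7]1`, a ring of five atoms. Going round it from C9, the atoms are O4, C3, N8 and S7, and S7 closes the ring back onto C9. C9 is a carbonyl carbon, with one oxygen outside the ring besides O4 inside it. C3 bears the only substituent, a phenyl ring that carries a pyridine ring in the meta position. None of the bonds of that substituent is drawn as changing.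

Comparing the two sides of the arrow, two bonds break: C3-O4 and S7-C9. The right side shows `O=[C:9]=[O:4]`, which holds C9, O4 and the carbonyl oxygen, and `[S-:7][N+:8]#[C:3]c1cccc(-c2cccnc2)c1`, which keeps C3, N8 and S7 as an open chain on the same substituent. In that chain C3 and N8 are joined by a triple bond, N8 carries a formal positive charge and S7 a formal negative one. C9-O4 rises to a double bond in the carbon dioxide drawn on the right.

For the two breaking bonds, by bond order is meant the Wiberg bond order in the IAO basis, by charge the IAO charge. Unless something else is named, an energy here is an electronic energy at B3LYP-D3(BJ)/def2-SVP in the gas phase, and a barrier is counted from the minimum at the reactant end of the path. The atoms to look at on the climb are C3, O4, S7 and C9. At 4% of the stretch of the path in which the bonds change the electronic energy at B3LYP-D3(BJ)/def2-SVP in the gas phase is 8.1 kcal/mol above the minimum at the reactant end of the path, with C3-O4 at 1.48 Å (bond order 0.94), S7-C9 at 1.86 Å (0.96).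

Where does the transition state lie? The transition state comes at 49% of the stretch of the path in which the bonds change. How far have the bond changes come at that point? Judged by how far the bond changes have come at the transition state, 62% on average (under 40% early, over 60% late), the transition state is late; the per cent of the stretch says where it lies on the way, which is another measure. How high does the path climb? The calculation finds a barrier in electronic energy above the minimum at the reactant end of the path at B3LYP-D3(BJ)/def2-SVP in the gas phase that comes to 34.2 kcal/mol. Beside it stands a barrier in electronic energy above the minimum at the reactant end of the path at ωB97M-V/def2-TZVP//B3LYP-D3(BJ)/def2-SVP in the gas phase that comes to 42.0 kcal/mol.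

Which of the two breaking bonds has come further at the transition state? C3-O4 is further along than S7-C9 at the transition state. Do C3-O4 and S7-C9 change together or one after the other? Along the path C3-O4 changes before S7-C9. At what point of the path does each reach the midpoint of its change? C3-O4 reaches half of its change at 33% of the stretch of the path in which the bonds change, and S7-C9 reaches half of its change at 48% of that stretch. Along the path the bonds change in one stage.

Once more, look at C3-O4 and S7-C9. At 74% of the stretch of the path in which the bonds change the electronic energy at B3LYP-D3(BJ)/def2-SVP in the gas phase is 28.6 kcal/mol above the minimum at the reactant end of the path, with C3-O4 at 2.29 Å (bond order 0.07), S7-C9 at 2.46 Å (0.25). The point at 74% of that stretch is not the path's end: its energy stands 19.8 kcal/mol above the minimum at the product end of the path. The step has a reaction energy of 8.8 kcal/mol in electronic energy between the minima at the two ends of the path at B3LYP-D3(BJ)/def2-SVP in the gas phase.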